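`Fc1cccc([N:7]=[N+:6]=[N-:4])c1.C/[CH:1]=[CH:8]/C=O`

Which bonds have to be made and which broken among N4, N6, N7, C1 and C8 in `Fc1cccc([N:7]=[N+:6]=[N-:4])c1.C/[CH:1]=[CH:8]/C=O>>C[C@H:1]1[N:4]=[N:6][N:7](c2cccc(F)c2)[C@@H:8]1C=O`? As drawn, from left to right, this step is a 1,3-dipolar cycloaddition of an azide to an alkene.

The left side holds two molecules. The azide `[N-:4]=[N+:6]=[N:7]c1cccc(F)c1` is a chain of three nitrogens, N7, N6 and N4, drawn with a formal positive charge on N6 and a formal negative charge on the terminal N4. N7 carries a benzene ring, and that ring bears a fluorine meta to N7. The alkene `C/[CH:1]=[CH:8]/C=O` is an unsaturated aldehyde with a trans double bond C8-C1. The right side holds one molecule, `C[C@H:1]1[N:4]=[N:6][N:7](c2cccc(F)c2)[C@@H:8]1C=O`, a neutral five-membered ring of C1, N4, N6, N7 and C8. Two bonds are new in it: N7-C8 joins the nitrogen bearing the benzene ring to the carbon bearing the formyl group, and N4-C1 joins the terminal nitrogen to the carbon bearing the methyl group. No bond is drawn as gone altogether. C8-C1 drops to a single bond, and N7-N6 drops to a single bond. The formal charges of N6 and N4 are absent from the product, where the ring has one double bond, N4-N6. N7 there has three single bonds, to N6, C8 and a carbon of the benzene ring. C1 and C8 are both drawn as stereocentres, C1 with methyl, hydrogen, N4 and C8 around it, and C8 with formyl, hydrogen, N7 and C1.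

Electronic energies in the gas phase are used throughout; each reaction energy is taken between the separate, relaxed molecules of the two sides; both levels are run on one set of geometries, from B3LYP-D3(BJ)/def2-SVP. This step's reaction energy reads -23.3 kcal/mol at B3LYP-D3(BJ)/def2-SVP and -16.8 kcal/mol at B3LYP-D3(BJ)/def2-TZVP: a shift of +6.5 kcal/mol. Over 636 counted steps of this class, the shift has a median of +6.8 kcal/mol, eight of ten from +6.1 kcal/mol to +8.1 kcal/mol; this step, one of those counted, lies inside that span. Given a further step of the class, add 6.8 kcal/mol to its reaction energy at B3LYP-D3(BJ)/def2-SVP to estimate the one at B3LYP-D3(BJ)/def2-TZVP, allowing 1.3 kcal/mol, as far as that span reaches from the median; the margin is on the shift between the two levels alone, not on how accurate either level is. For this step the rule yields -23.3 kcal/mol plus 6.8 kcal/mol, that is -16.5 kcal/mol, against -16.8 kcal/mol at B3LYP-D3(BJ)/def2-TZVP, a gap of 0.3 kcal/mol, inside the margin. With the geometries unchanged, a better level, ωB97M-V/def2-TZVP, gives this step a reaction energy of -27.2 kcal/mol.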